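Which bonds have to be made and broken in `COC(=O)C1(C(=O)OC)C[CH:1]([S@:2](C)=[O:4])[CH2:6]1>>COC(=O)C1(C(=O)OC)C[CH:1]=[CH:6]1.C[S:2][OH:4]`?

The step drawn here, read from left to right, is a sulfoxide syn elimination. H6-O4 has to form, while H6-C6 and C1-S2 have to break.

Now look at the molecule that carries these bonds. The reactant `COC(=O)C1(C(=O)OC)C[CH:1]([S@:2](C)=[O:4])[CH2:6]1` is a cyclobutane, with four ring carbons joined by single bonds. One ring carbon is quaternary and bears two methyl ester groups. On one side of it stands an unlabelled methylene carbon, and on the other side stands C6, a methylene carbon that bears H6 and one further hydrogen. C1 completes the ring: it is bonded to C6 and to the unlabelled methylene carbon, and it bears one hydrogen and the sulfinyl group. In that group S2 is a stereocentre, bonded to C1, to a methyl group and to O4, which is drawn with a double bond to S2. Along the bonds, a chain runs from H6 through C6, C1 and S2 to O4, and its two ends are the atoms joined by H6-O4.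

The step gives two molecules. What is new in `COC(=O)C1(C(=O)OC)[CH:6]=[CH:1]C1` is the double bond in the ring: C6-C1 rises to a double bond, and C1 and C6 now bear one hydrogen each. In `C[S:2][OH:4]`, S2 now bears the methyl group and O4 through single bonds, and O4 bears the former H6.

On geometries from B3LYP-D3(BJ)/def2-SVP throughout: electronic energies in the gas phase, with barriers from the reactant at its lowest located minimum.

+1.6 kcal/mol: by so much this step's barrier moves from M06-2X/def2-TZVP, 38.1 kcal/mol, to ωB97M-V/def2-TZVP, 39.7 kcal/mol.

Over 121 steps of the class, computed alike, that change has a median of +1.5 kcal/mol; its middle eight tenths run from +1.0 kcal/mol to +1.8 kcal/mol: this step lies inside that span.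

The barrier at ωB97M-V/def2-TZVP of a next step computed alike is estimated by its barrier at M06-2X/def2-TZVP with the class's median added, give or take 0.5 kcal/mol: among the steps counted the allowance covered eight of ten or more.

Taken as it is, this step's barrier at M06-2X/def2-TZVP misses the one at ωB97M-V/def2-TZVP by 1.6 kcal/mol; with the median added it reads 39.6 kcal/mol and misses by 0.1 kcal/mol: within the allowance.

This step is not among the 121 steps counted.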